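Take the two ketenes as you see them drawn, `O=[C:1]=[CH:8]F` and `CS[CH:8]=[C:1]=O`. Each meets the same aldehyde, `[O:3]=[CH:2]c1cccc(C(F)(F)F)c1`, whose trifluoromethyl group sits on the aryl ring. Nothing else differs between the two reactions. Where is the change? It is on C8, the end carbon of the ketene, which bears fluorine in one member and a methylthio group in the other. Which bonds are involved? C8-C2 forms between the ketene end and the aldehyde carbon, and C1-O3 forms between the central ketene carbon and the aldehyde oxygen. C8-C1 drops to a single bond, and C2-O3 drops to a single bond. The product, `O=C1O[C@@H](c2cccc(C(F)(F)F)c2)[C@@H]1F`, holds a four-membered ring. You can see that the varied group stands directly on an atom that gains a bond.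

What would you expect from the structures alone? The forecaster reasoned that fluorine would drain density from the ketene and lower the energy of the empty orbital on C1. It reasoned that sulfur would give a lone pair into the ketene and leave C1 less electron-hungry. The forecaster expected the fluoro member to have the lower barrier and guessed a figure for the gap.

What follows is electronic energy at ωB97M-V/def2-TZVP on geometries from B3LYP-D3(BJ)/def2-SVP in the gas phase wherever nothing else is named, with each barrier counted from the separated molecules. The blind forecast that the fluoro member would have the lower barrier holds: the barrier in electronic energy above the separated molecules at ωB97M-V/def2-TZVP//B3LYP-D3(BJ)/def2-SVP in the gas phase for the fluoro member, 11.1 kcal/mol, is lower than that for the methylthio member, 20.5 kcal/mol. As to size, the blind forecast of 3.5 kcal/mol for the gap by which the fluoro member would lie below the other, both barriers taken in electronic energy above the separated molecules at ωB97M-V/def2-TZVP//B3LYP-D3(BJ)/def2-SVP in the gas phase, came out 5.9 kcal/mol too small.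

What does going from one group to the other do to the barrier? In the calculation, the barrier in electronic energy above the separated molecules at ωB97M-V/def2-TZVP//B3LYP-D3(BJ)/def2-SVP in the gas phase of the methylthio member lies 9.4 kcal/mol above that of the fluoro member.

Now look at each transition state in turn. Charges are IAO charges and bond orders are Wiberg bond orders in the IAO basis, at B3LYP-D3(BJ)/def2-SVP. The transition state is early in both members, and the two members are about the same in the mean share of their change in bond order that the two forming bonds have made, the charge on C1 and the charge on C2, all at the transition state.

Start with C8-C2, the bond at the atom that carries the group, and set it beside the other forming bond. At the transition state of the methylthio member, C8-C2 is less advanced than C1-O3. How evenly do the bonds change in each member? The synchronicity at the transition state of the methylthio member, 0.47, is smaller than that at the transition state of the fluoro member, 0.63.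

What charge sits on the atom that carries the group? The charge on C8 at the transition state of the methylthio member, -0.46 e, is more negative than that at the transition state of the fluoro member, -0.04 e. Now turn to the aldehyde oxygen, at the far end of the ring being closed. The charge on O3 at the transition state of the methylthio member, -0.32 e, is more positive than that at the transition state of the fluoro member, -0.35 e.

Where does the step end for each member? The reaction energy in electronic energy between the separate, relaxed molecules of the two sides at ωB97M-V/def2-TZVP//B3LYP-D3(BJ)/def2-SVP in the gas phase for the methylthio member, -29.3 kcal/mol, is higher than that for the fluoro member, -41.7 kcal/mol.

Last, you can set the two barriers beside each other once again, and the barrier in electronic energy above the separated molecules at B3LYP-D3(BJ)/def2-SVP in the gas phase for the fluoro member, 5.7 kcal/mol, is lower than that for the methylthio member, 12.4 kcal/mol.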